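`C/[N+:2]([CH2-:8])=[CH:4]\C#N.FC(F)(F)[CH:9]=[CH2:3]`

Two carbon-carbon bonds have to be made here: C4-C3 forms and C8-C9 forms. Nothing is cut outright. The partners are the ylide `C/[N+:2]([CH2-:8])=[CH:4]\C#N` and the alkene `FC(F)(F)[CH:9]=[CH2:3]`, and the product is the pyrrolidine `C[N:2]1[CH2:8][C@H:9](C(F)(F)F)[CH2:3][C@@H:4]1C#N`.

Reading the drawings, N2 carries a methyl group and a formal positive charge, and it sits between two carbons. C8 is a plain methylene end with the formal negative charge. C4 bears the cyano group. In the alkene, C9 carries the trifluoromethyl group and C3 is the unsubstituted end. The cyano-bearing carbon joins the unsubstituted alkene carbon, and the methylene end joins the carbon with the trifluoromethyl group. The product ring has five members, made of N2, C8, C9, C3 and C4. C3-C9 and N2-C4 each drop to a single bond. The calculated transition state has the endo shape.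

What does a chemist want to know before trusting such a step? How high is the climb? Where on the way does the top lie? And do the two new bonds close as a pair, or does one end of the ylide bite while the other waits?

Some conventions are needed to follow the path: energies are given in electronic energy at B3LYP-D3(BJ)/def2-SVP in the gas phase, unless something else is named, and a barrier is counted from the complex of the two partners. Also, the bond orders are of Wiberg's kind, in the IAO basis.

Now walk from the reactant end. The things to watch are the two gaps between the partners, from C4 to C3 and from C8 to C9, and the energy that goes with them. On the way up, at 25% of the stretch of the path in which the bonds change the electronic energy at B3LYP-D3(BJ)/def2-SVP in the gas phase is 2.1 kcal/mol above the complex of the two partners, with C4-C3 at 2.52 Å (bond order 0.19), C8-C9 at 2.55 Å (0.17).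

The next thing to ask is where the top is. According to the calculation, the transition state lies at 34% of the stretch of the path in which the bonds change. The height of that top comes out as a barrier of 2.5 kcal/mol in electronic energy above the complex of the two partners at B3LYP-D3(BJ)/def2-SVP in the gas phase. A second method on the same geometries gives a barrier of 3.5 kcal/mol in electronic energy above the complex of the two partners at ωB97M-V/def2-TZVP//B3LYP-D3(BJ)/def2-SVP in the gas phase.

Beyond the top, keep looking at the same two gaps and at the bond orders across them. On the product side, at 74% of the stretch of the path in which the bonds change the electronic energy at B3LYP-D3(BJ)/def2-SVP in the gas phase is 13.8 kcal/mol below the complex of the two partners, with C4-C3 at 1.97 Å (bond order 0.73), C8-C9 at 1.95 Å (0.73).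

That leaves the question of sequence between the two ends of the ylide. Followed over the whole stretch, along the path C4-C3 and C8-C9 change together.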